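Start with the drawing: `CO[C:3](=[CH2:2])[O:1][CH2:8][C:6](c1ccc([N+](=O)[O-])cc1)=[CH2:7]>>CO[C:3]([CH2:2][CH2:7][C:6](c1ccc([N+](=O)[O-])cc1)=[CH2:8])=[O:1]`. What sits on the reacting atoms? C3 carries a methoxy group and is double-bonded to the methylene C2. O1 joins C3 to the methylene C8. C6 carries a phenyl ring with a nitro group opposite the point of attachment, and C6 is double-bonded to the methylene C7.

As drawn, from left to right, this step is a Claisen-type [3,3]-sigmatropic rearrangement of an allyl vinyl or allyl aryl ether, sulfide or amine.

What has to happen? C2-C7 forms and O1-C8 breaks. C3-O1 rises to a double bond, and so does C8-C6. C2-C3 drops to a single bond, and so does C6-C7. The six atoms C2, C3, O1, C8, C6 and C7 make up the ring of the transition state, and they lie roughly as in the boat form of cyclohexane, not as in its chair form.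

How high should that climb be? The forecaster reasoned that a boat should cost more than a chair through eclipsing along the bonds that form and break. The forecaster thought that the methoxy group on C3 should lower the barrier by donating electron density. The forecaster judged that the nitro-bearing ring would make C7 somewhat electron poor and favour bond formation to C2. The forecaster argued that the step should run strongly downhill, since a weak carbon-oxygen single bond and a carbon-carbon double bond would give way to a strong carbonyl double bond and a carbon-carbon single bond.

Now for the numbers. Unless something else is named, barriers are counted from the reactant at its lowest located minimum and given in electronic energy, in the gas phase, at ωB97M-V/def2-TZVP//B3LYP-D3(BJ)/def2-SVP. For the bare electronic energy, the calculation gives a barrier of 26.5 kcal/mol above the reactant at its lowest located minimum, in electronic energy at ωB97M-V/def2-TZVP//B3LYP-D3(BJ)/def2-SVP in the gas phase. The blind forecast of 30.0 kcal/mol for the barrier in electronic energy above the reactant at its lowest located minimum at ωB97M-V/def2-TZVP//B3LYP-D3(BJ)/def2-SVP in the gas phase lies 3.5 kcal/mol over the calculated value.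

Which barrier do you quote, though? Go through the kinds of energy one at a time. Zero-point energy is the vibrational energy that a molecule keeps even in its lowest state. Next comes a barrier of 25.6 kcal/mol above the reactant at its lowest located minimum, in electronic energy with zero-point energy at ωB97M-V/def2-TZVP//B3LYP-D3(BJ)/def2-SVP in the gas phase. For enthalpy you find a barrier of 25.3 kcal/mol above the reactant at its lowest located minimum, in enthalpy at ωB97M-V/def2-TZVP//B3LYP-D3(BJ)/def2-SVP in the gas phase. What about free energy? In the harmonic treatment you meet a barrier of 26.7 kcal/mol above the reactant at its lowest located minimum, in free energy (harmonic, 1 atm) at ωB97M-V/def2-TZVP//B3LYP-D3(BJ)/def2-SVP in the gas phase. Treat the low modes after Grimme and you arrive at a barrier of 26.1 kcal/mol above the reactant at its lowest located minimum, in free energy (low modes after Grimme, 1 atm) at ωB97M-V/def2-TZVP//B3LYP-D3(BJ)/def2-SVP in the gas phase. What does the standard state do? The calculation places a barrier of 26.7 kcal/mol above the reactant at its lowest located minimum, in free energy (harmonic, 1 M) at ωB97M-V/def2-TZVP//B3LYP-D3(BJ)/def2-SVP in the gas phase beside a barrier of 26.1 kcal/mol above the reactant at its lowest located minimum, in free energy (low modes after Grimme, 1 M) at ωB97M-V/def2-TZVP//B3LYP-D3(BJ)/def2-SVP in the gas phase.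

From where is all this counted? The path itself starts from a minimum of its own, and from there you get a barrier of 26.2 kcal/mol above the minimum at the reactant end of the path, in electronic energy at ωB97M-V/def2-TZVP//B3LYP-D3(BJ)/def2-SVP in the gas phase.

Where does the step lead? It ends at `C=C(CCC(=O)OC)c1ccc([N+](=O)[O-])cc1`. The step delivers a reaction energy that comes to -37.5 kcal/mol between the minima at the two ends of the path, in electronic energy at ωB97M-V/def2-TZVP//B3LYP-D3(BJ)/def2-SVP in the gas phase. You also get a reaction energy that comes to -37.2 kcal/mol between the reactant and the product, each at its lowest located minimum, in electronic energy at ωB97M-V/def2-TZVP//B3LYP-D3(BJ)/def2-SVP in the gas phase. The calculation also holds a reaction energy that comes to -37.1 kcal/mol between the minima at the two ends of the path, in electronic energy at B3LYP-D3(BJ)/def2-SVP in the gas phase. The blind forecast of -22.0 kcal/mol for the reaction energy in electronic energy between the reactant and the product, each at its lowest located minimum at ωB97M-V/def2-TZVP//B3LYP-D3(BJ)/def2-SVP in the gas phase lies 15.2 kcal/mol over the calculated value.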